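The bonds at stake in `O=[S:8]1(=O)[CH2:2][C:9](C(F)F)=[CH:7][C@H:1]1c1ccccc1>>O=[S:8]=O.FC(F)[C:9](=[CH2:2])/[CH:7]=[CH:1]\c1ccccc1` are C2-S8 and C1-S8, which break, and C2-C9, C7-C1 and C9-C7, which change their order. The step drawn here, read from left to right, is a cheletropic loss of sulfur dioxide from a 3-sulfolene to a diene. The reactant is a five-membered ring of S8, C2, C9, C7 and C1, in that sequence around the ring, closed by the bond from C1 to S8. S8 is the one heteroatom of the ring, and it carries two oxygen atoms, each joined by a double bond. The ring holds one carbon-carbon double bond, C9-C7, and S8 is bonded to the two carbons at the ends of the chain C2, C9, C7, C1. Those two end carbons, C1 and C2, are the ones that part from sulfur, and they are not alike as drawn. C2 is a methylene carbon with two hydrogens and no other substituent. C1 is a stereocentre: it carries one hydrogen and a phenyl group. Next to C2 stands C9, which bears the difluoromethyl group, so that substituent sits on one of the two interior carbons of the chain, directly on the double bond of the reactant. C7, the other interior carbon, carries a single hydrogen and lies next to C1. The phenyl group at C1 and the difluoromethyl group at C9 are thus separated by C7 alone. When C2-S8 and C1-S8 break, S8 leaves with its two oxygen atoms as sulfur dioxide. The four carbons stay bonded in one chain, and no bond forms between atoms that were apart in the reactant. C2-C9 rises to a double bond, C7-C1 rises to a double bond, and C9-C7 drops to a single bond, which gives the diene. In the diene, C2 is a terminal methylene carbon, C9 keeps the difluoromethyl group, and C1 keeps the phenyl group. C7-C1 is drawn with C9 and the phenyl group cis to each other. The stereocentre at C1 is gone in the diene. A bond's progress is the share made of its change in Wiberg bond order from end to end of the path; the energies, electronic, in the gas phase, at B3LYP-D3(BJ)/def2-SVP, count from the minimum at the reactant end of the path. The step has a barrier of 18.6 kcal/mol and a reaction energy of +3.2 kcal/mol. At the saddle point C2-S8 measures 2.20 Å (bond order 0.41) and C1-S8 measures 2.53 Å (bond order 0.23). 57%: so far, on the mean, the two breaking bonds have come at the saddle point; over 408 steps of the class, computed alike, the median is 54%, and the middle eight tenths run from 50% to 58%: this step lies at the upper edge of that span, within a point of its end. Up to a reaction energy of +1.1 kcal/mol, their median, these steps make up the half with the lower reaction energies, with saddle points at a median of 54%; the other half at 55%: within a point of each other: in this class the two halves do not part; this step is of the half with the higher reaction energies. Its class beside two others computed alike, in the order of their median reaction energies; each gives that median and the median of how far the bonds have come at the saddle points: a 1,3-dipolar cycloaddition of a nitrile ylide to an alkene, 166 steps: -61.9 kcal/mol, 23%; a 1,3-dipolar cycloaddition of an azide to an alkene, 434 steps: -21.0 kcal/mol, 35%; this step's class, 408 steps: +1.1 kcal/mol, 54%. A next step of this step's class has 4 points to allow for around the class's median: eight of ten or more of its steps keep within that. On the same geometries the more reliable ωB97M-V/def2-TZVP gives this step a barrier of 34.0 kcal/mol and a reaction energy of +14.7 kcal/mol. At ωB97M-V/def2-TZVP the median reaction energy for this step's class would be about +14 kcal/mol in place of +1.1 kcal/mol. At ωB97M-V/def2-TZVP the median reaction energy for the 1,3-dipolar cycloaddition of a nitrile ylide to an alkene would be about -70 kcal/mol in place of -61.9 kcal/mol.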